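`C/[CH:1]=[CH:8]/[CH:4]=[CH2:3].c1coc(C[CH:5]=[O:6])n1`

The diene carries a methyl group on C1, and its other terminus, C3, is an unsubstituted methylene end. The aldehyde carbon C5 bears a hydrogen and a methylene group that links it to the oxazole ring, and O6 is the carbonyl oxygen. The reaction as drawn is `C/[CH:1]=[CH:8]/[CH:4]=[CH2:3].c1coc(C[CH:5]=[O:6])n1>>C[C@H:1]1[CH:8]=[CH:4][CH2:3][O:6][C@@H:5]1Cc1ncco1`. The step drawn here, read from left to right, is a hetero-Diels-Alder reaction of a diene with a heterodienophile. Two bonds form, C1-C5 and C3-O6, and a ring of six atoms closes through C1, C8, C4, C3, O6 and C5. In the drawing C5-O6 drops to a single bond, C1-C8 and C4-C3 drop to single bonds, and C8-C4 rises to a double bond.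

The forecaster reasoned that the oxazolylmethyl group would activate the carbonyl only weakly through its methylene spacer. It reasoned that the strong carbon-oxygen pi bond and a weak donor-acceptor match would make this cycloaddition distinctly harder than an all-carbon one. The forecaster expected a downhill step. It expected the loss of the strong carbon-oxygen pi bond to reduce the gain compared with an all-carbon case. It thought that the adjacent stereocentres would cost some further energy.

The setting, unless another is named: electronic energy, ωB97M-V/def2-TZVP//B3LYP-D3(BJ)/def2-SVP, the gas phase, with a barrier measured from the separated molecules. At the saddle point the reacting atoms form a ring of six atoms, and the transition state is exo. The climb to it comes out as a barrier of 25.2 kcal/mol in electronic energy above the separated molecules at ωB97M-V/def2-TZVP//B3LYP-D3(BJ)/def2-SVP in the gas phase. The blind forecast of 28.0 kcal/mol for the barrier in electronic energy above the separated molecules at ωB97M-V/def2-TZVP//B3LYP-D3(BJ)/def2-SVP in the gas phase turned out 2.8 kcal/mol too high.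

What does that height become in other kinds of energy? Zero-point motion comes in next, and the step shows a barrier of 27.8 kcal/mol in electronic energy with zero-point energy above the separated molecules at ωB97M-V/def2-TZVP//B3LYP-D3(BJ)/def2-SVP in the gas phase. The next measure of the climb is the heat taken up at constant pressure on the way to the transition state. On this footing the step has a barrier of 26.6 kcal/mol in enthalpy above the separated molecules at ωB97M-V/def2-TZVP//B3LYP-D3(BJ)/def2-SVP in the gas phase. Free energy brings a barrier of 41.5 kcal/mol in free energy (harmonic, 1 atm) above the separated molecules at ωB97M-V/def2-TZVP//B3LYP-D3(BJ)/def2-SVP in the gas phase. A different treatment of the low modes brings a barrier of 42.1 kcal/mol in free energy (low modes after Grimme, 1 atm) above the separated molecules at ωB97M-V/def2-TZVP//B3LYP-D3(BJ)/def2-SVP in the gas phase. A change of standard state brings a barrier of 39.6 kcal/mol in free energy (harmonic, 1 M) above the separated molecules at ωB97M-V/def2-TZVP//B3LYP-D3(BJ)/def2-SVP in the gas phase and, with the low modes treated after Grimme, a barrier of 40.2 kcal/mol in free energy (low modes after Grimme, 1 M) above the separated molecules at ωB97M-V/def2-TZVP//B3LYP-D3(BJ)/def2-SVP in the gas phase.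

The count may also start from the complex that the two partners form. That zero yields a barrier of 26.4 kcal/mol in electronic energy above the complex of the two partners at ωB97M-V/def2-TZVP//B3LYP-D3(BJ)/def2-SVP in the gas phase.

Now the end of the step. The step has a reaction energy of -27.4 kcal/mol in electronic energy between the separate, relaxed molecules of the two sides at ωB97M-V/def2-TZVP//B3LYP-D3(BJ)/def2-SVP in the gas phase. The blind forecast of -15.0 kcal/mol for the reaction energy in electronic energy between the separate, relaxed molecules of the two sides at ωB97M-V/def2-TZVP//B3LYP-D3(BJ)/def2-SVP in the gas phase turned out 12.4 kcal/mol too high. The path has a reaction energy of -26.3 kcal/mol in electronic energy between the minima at the two ends of the path at ωB97M-V/def2-TZVP//B3LYP-D3(BJ)/def2-SVP in the gas phase. The same path shows a reaction energy of -22.8 kcal/mol in electronic energy between the minima at the two ends of the path at B3LYP-D3(BJ)/def2-SVP in the gas phase.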